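`CO[c:4]1[cH:6][cH:8]c(=O)o[cH:3]1.C[C:1]#[CH:2]>>CO[C:4]1=[CH:6][C@@H:8]2C(=O)O[C@H:3]1[CH:2]=[C:1]2C`

`CO[c:4]1[cH:6][cH:8]c(=O)o[cH:3]1.c1csc([C:1]#[CH:2])c1>>CO[C:4]1=[CH:6][C@H:8]2C(=O)O[C@@H:3]1[CH:2]=[C:1]2c1cccs1`

As drawn, from left to right, either reaction is a Diels-Alder reaction of a 2-pyrone with an alkyne.

One group is the single change between the two structures: the methyl member has a methyl group on C1 of the alkyne, and the 2-thienyl member has a 2-thienyl group, a five-membered sulfur ring joined through the carbon next to sulfur, on that same atom. C1 is a reacting atom, so the changed group sits directly on a carbon that gains a bond. The other alkyne carbon, C2, carries a hydrogen in both members. The second molecule is the same in both: a six-membered ring of five carbons and one oxygen, with a carbonyl group on the carbon next to the ring oxygen and a methoxy group on C4. C3 is the ring carbon on the other side of that oxygen, and C8 is bonded to the carbonyl carbon. Two bonds form, C8-C1 and C3-C2, and no bond breaks as drawn. In the ring, C8-C6 and C4-C3 drop to single bonds and C6-C4 rises to a double bond. The alkyne's C1-C2 drops to a double bond. Each product is a bicyclic lactone with C8 and C3 as bridgeheads, joined by three two-atom bridges: C6 and C4, C1 and C2, and the carbonyl carbon with the ring oxygen. The changed group stays on C1, next to bridgehead C8.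

One set of geometries, from B3LYP-D3(BJ)/def2-SVP, serves both levels; the kind of energy and the medium stay the same throughout: electronic energy, in the gas phase; both members' barriers are counted from the separated molecules; a gap is called only where it is larger than 1.0 kcal/mol.

At M06-2X/def2-TZVP the barrier is 22.7 kcal/mol for the methyl member and 22.8 kcal/mol for the 2-thienyl member; with 0.1 kcal/mol between the two, the barriers are too close to call.

For the methyl member the barrier at ωB97M-V/def2-TZVP is 22.6 kcal/mol, for the 2-thienyl member it is 24.0 kcal/mol; the methyl member's is the lower by 1.4 kcal/mol.

The methyl member's barrier moves by -0.1 kcal/mol from M06-2X/def2-TZVP to ωB97M-V/def2-TZVP, the 2-thienyl member's by +1.2 kcal/mol; with its sign, as the 2-thienyl member's barrier less the methyl member's, the gap reads +0.1 kcal/mol and then +1.4 kcal/mol: a move of 1.3 kcal/mol.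

Among 533 counted pairs that 315 reactions of the class form, the sizes of the moves have these medians: 0.5 kcal/mol for a barrier, 0.3 kcal/mol for a gap; for eight of ten gaps the move is 0.6 kcal/mol or less; where the gap is called at M06-2X/def2-TZVP, in 319 pairs, the order holds at ωB97M-V/def2-TZVP in 273, turns in none and is too close to call in 46; the count holds this pair too.

As for a further pair of this class, the gap at ωB97M-V/def2-TZVP is estimated as the gap at M06-2X/def2-TZVP, plus or minus 0.6 kcal/mol in eight cases of ten; against a gap's 0.3 kcal/mol, a barrier's own median move is 0.5 kcal/mol: more, but not twice as much; these numbers are on the change of level alone, not on how true either level is.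

The gap of this pair moves by 1.3 kcal/mol, which lies beyond the 0.6 kcal/mol of eight in ten; too close to call at M06-2X/def2-TZVP, the pair's order is called at ωB97M-V/def2-TZVP: the methyl member has the lower barrier.

How often such an estimate holds was counted on some computed cases of the class; for further cases it may hold less often.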